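What could the forecaster see? The structures, the bonds that change, the level and the medium. What could it not see? Any number of the calculation. I take the same seat and start from the drawing.

The step as drawn: `NC(=O)/[C:9]([CH:3]=[CH2:5])=[CH:6]/[CH:4]=[CH:11]\[CH3:10]>>NC(=O)[C:9](=[CH:3]/[CH3:5])/[CH:6]=[CH:4]\[CH:11]=[CH2:10]`.

I read the labels one by one. H10 sits on C10, the methyl end of the chain. It ends up on C5, the methylene end. Between those two ends run C11, C4, C6, C9 and C3. I count seven carbons from end to end. The amide group sits on C9, and it stays on C9 on both sides. No ring appears in either drawing. Both sides hold the same atoms, so this is one molecule rearranging. H10-C10 breaks. H10-C5 forms. I commit to that reading.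

As drawn, from left to right, this step is a [1,7]-sigmatropic hydrogen shift.

The double bonds have to move as well. In the reactant they are C6-C9, C3-C5 and C11-C4. C10-C11, C4-C6 and C9-C3 each rise to a double bond. C6-C9, C3-C5 and C11-C4 each drop to a single bond. I keep those two sets of three in mind.

Now to what the forecaster reasoned. The forecaster pictured H10 bridging the two chain ends above and below a helical triene. The forecaster reasoned that the barrier would come from twisting the chain into that helix and from partial loss of carbon-hydrogen bonding. The forecaster thought the amide on C9 would neither raise nor lower the barrier much. The two sides should lie close in energy. For such a step the forecaster expected a symmetric transition state. H10 should stand about equidistant from C10 and C5. The forecaster guessed the same stretched length for both bonds to H10. The forecaster guessed one figure for the barrier as well. The forecaster concluded that the transition state would be central.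

Now I go to the calculation, and energies come first. Energies are given in electronic energy at ωB97M-V/def2-TZVP//B3LYP-D3(BJ)/def2-SVP in the gas phase, unless something else is named, and a barrier is counted from the reactant at its lowest located minimum. One side question comes up: does a surrounding continuum move the barrier? Going from the gas phase to the SMD (solvation model based on density) continuum model of acetonitrile at B3LYP-D3(BJ)/def2-SVP, in electronic energy, moves the barrier, counted from the reactant at its lowest located minimum, by 0.1 kcal/mol, which counts as about the same. And with toluene? Going from the gas phase to the SMD (solvation model based on density) continuum model of toluene at B3LYP-D3(BJ)/def2-SVP, in electronic energy, moves the barrier, counted from the reactant at its lowest located minimum, by 0.0 kcal/mol, which counts as about the same.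

Now the height itself, method by method. On the geometries optimised at B3LYP-D3(BJ)/def2-SVP, the saddle point's and those of the minima on both sides, the barrier in electronic energy above the reactant at its lowest located minimum in the gas phase comes to 21.6 kcal/mol at B3LYP-D3(BJ)/def2-SVP, 25.0 kcal/mol at B3LYP/6-31G(d), 21.5 kcal/mol at PBE0-D3(BJ)/def2-TZVP, 23.6 kcal/mol at ωB97X-D/def2-SVP and 27.3 kcal/mol at ωB97M-V/def2-TZVP. The blind forecast of 24.0 kcal/mol for the barrier in electronic energy above the reactant at its lowest located minimum at ωB97M-V/def2-TZVP//B3LYP-D3(BJ)/def2-SVP in the gas phase was 3.3 kcal/mol too low.

How many stages does the path have? The path has a single stage.

I turn to the bond that H10 leaves. Here I start from H10-C10 measuring 1.11 Å at the reactant end of the path. Next comes H10-C10 measuring 1.37 Å at the transition state. The forecast of 1.42 Å for H10-C10 was 0.05 Å too long, which counts as a hit.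

Now the bond that H10 reaches. Here I have H10-C5 measuring 1.11 Å at the product end of the path. Then comes H10-C5 measuring 1.38 Å at the transition state. For this distance, the forecast of 1.42 Å for H10-C5 was 0.04 Å too long, which counts as a hit.

Lengths alone leave the chain untold, so I want bond orders. By bond order is meant the Wiberg bond order in the IAO basis, by charge the IAO charge, at B3LYP-D3(BJ)/def2-SVP. The two bonds to the moving atom show an H10-C5 bond order of 0.45 at the transition state and an H10-C10 bond order of 0.46.

Back to my two sets of three. The set C10-C11, C4-C6 and C9-C3 shows a C10-C11 bond order of 1.37, a C4-C6 bond order of 1.43 and a C9-C3 bond order of 1.40. The set C11-C4, C6-C9 and C3-C5 shows a C11-C4 bond order of 1.44, a C6-C9 bond order of 1.37 and a C3-C5 bond order of 1.39.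

Charges next, each atom from one end of the path to the saddle point. The moving atom carries 0.14 e on H10 at the reactant end of the path and then 0.16 e on H10 at the transition state. The methyl carbon carries -0.39 e on C10 at the reactant end of the path and then -0.33 e on C10 at the transition state. The methylene carbon carries -0.28 e on C5 at the reactant end of the path and then -0.33 e on C5 at the transition state.

One question remains: how far have the two bonds come? For the bond that breaks, H10-C10 has covered 51% of the way to its product bond order. For the bond that forms, H10-C5 has covered 47% of the way to its product bond order. Taking the pair, on average the two forming and breaking bonds stand at 49% of their change in bond order. On the place of the saddle point along the path, the blind forecast that the transition state would be central holds: the saddle point is central.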